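Which bonds must change in the following step, and how high a barrier stands in front of it? The reaction is `O1[C@@H](n2c3ncnc(C)c3cc2)[C@H](O)[C@:5]2([O:2][C:1](=[O:3])C)[C@H]1[C@@H](Cc1cc3c(cc(Cl)c(n3)N)cc1)C[CH2:7]2>>[C:1](C)(=[O:2])[OH:3].O1[C@@H](n2c3ncnc(C)c3cc2)[C@@H]([C:5]2[C@H]1[C@H](C[CH:7]=2)Cc1ccc2cc(c(N)nc2c1)Cl)O`. The drawing shows a loss of acetic acid from an acetate.

The reactant holds two fused five-membered rings, one all carbon and one with a ring oxygen. The acetate group stands on C5, a ring-fusion carbon, through O2, and C5 bears no hydrogen. Next to C5 in the carbocycle lies C7, a methylene carbon that carries H7. The carbonyl oxygen of the acetate is O3. Reading across the arrow, O2-C5 breaks, C7-H7 breaks, and O3-H7 forms. C5-C7 turns into a double bond, C1-O2 becomes double, and C1-O3 turns into a single bond. The drawn structures leave two questions open: how long are these bonds at the saddle point, and how much bonding remains in each?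

In the reactant the two breaking bonds appear with O2-C5 of length 1.45 Å at the path's reactant end and a C7-H7 distance of 1.09 Å at the reactant end. The transition state has O3-H7 measuring 1.37 Å and O2-C5 at 2.17 Å and C7-H7 at 1.27 Å. In the product acid, the new bond appears with an O3-H7 distance of 0.98 Å at the path's end.

Throughout, GFN2-xTB provided the Wiberg bond orders. Around H7, the saddle point shows a C7-H7 bond order of 0.49 in the transition structure and an O3-H7 bond order of 0.31. At the departing oxygen it shows an O2-C5 bond order of 0.20. The acetate unit carries a C1-O3 bond order of 1.43 and a C1-O2 bond order of 1.46. In the ring, the transition state has a C5-C7 bond order of 1.38.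

That leaves the energy. Both geometries and energies come from OrbMol v2, which is a neural network potential. The potential was fitted to ωB97M-V/def2-TZVPD. Every electronic energy includes a correction from a small network trained on similar steps at the potential's target DFT level. For the energies, gas-phase electronic energy is meant, measured from the minimum on the reactant side. How large is the barrier? The step faces a 51.3 kcal/mol barrier. Where do the products lie? The balance between reactant and products is a 15.6 kcal/mol reaction energy, between the minima at either end, where the products stay together as one complex. The path started from one initial conformer. Zero-point energy is not part of the electronic energies, while a hydrogen moves in this step. A hydrogen bond that is not drawn joins a hydroxyl hydrogen to O2 at all three points.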